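Look at the drawing first: `C=CC(=O)[C@@H]1C[C@H:9]2[N:3]=[N:2][C@@H:8]1[CH:1]=[N:4]2>>C=CC(=O)[C@@H]1C[CH:9]=[N:4][CH:1]=[CH:8]1.[N:2]#[N:3]`. C8 and C9 are the two bridgeheads. An azo bridge of N2 and N3 links them, and a second bridge of C1 and N4 links them too, with C1 double-bonded to N4. C8 is bonded to the ring carbon that carries the acryloyl group, and C9 is bonded to the methylene.

What must change? The bonds C8-N2 and N3-C9 break, and N2 and N3 leave as dinitrogen. C9-N4 and C8-C1 rise to double bonds, while N4-C1 drops to a single bond. The step drawn here, read from left to right, is a retro-Diels-Alder loss of dinitrogen from the bicyclic adduct of an azine and an alkene.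

What would you say from the structures alone? The forecaster reasoned that the azo bridge was poised to leave. It reasoned that the growing pi bonds and the strengthening nitrogen-nitrogen bond should compensate for the bond breaking. The neighbouring imine should weaken the bridgehead bonds through early delocalization. The remote acryloyl group should have small effect. The forecaster argued that the new triple bond should push the energy down. Release of the rigid bicycle and the new conjugation should add to that.

One convention comes first: what follows is electronic energy at ωB97M-V/def2-TZVP on geometries from B3LYP-D3(BJ)/def2-SVP in the gas phase wherever nothing else is named, with each barrier counted from the reactant at its lowest located minimum. How high is the climb? The calculation finds an 11.6 kcal/mol barrier in electronic energy above the reactant at its lowest located minimum at ωB97M-V/def2-TZVP//B3LYP-D3(BJ)/def2-SVP in the gas phase. The blind forecast of 18.0 kcal/mol for the barrier in electronic energy above the reactant at its lowest located minimum at ωB97M-V/def2-TZVP//B3LYP-D3(BJ)/def2-SVP in the gas phase came out 6.4 kcal/mol too high.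

Now go from the bare electronic energy through the other kinds of energy, one by one. The first stop is a 9.7 kcal/mol barrier in electronic energy with zero-point energy above the reactant at its lowest located minimum at ωB97M-V/def2-TZVP//B3LYP-D3(BJ)/def2-SVP in the gas phase. The next is a 9.9 kcal/mol barrier in enthalpy above the reactant at its lowest located minimum at ωB97M-V/def2-TZVP//B3LYP-D3(BJ)/def2-SVP in the gas phase. The free energy of activation is the gap in free energy between the saddle point and the reactant. The stop for that quantity is a 9.5 kcal/mol barrier in free energy (harmonic, 1 atm) above the reactant at its lowest located minimum at ωB97M-V/def2-TZVP//B3LYP-D3(BJ)/def2-SVP in the gas phase. What if the low modes get their own treatment? You arrive at a 9.5 kcal/mol barrier in free energy (low modes after Grimme, 1 atm) above the reactant at its lowest located minimum at ωB97M-V/def2-TZVP//B3LYP-D3(BJ)/def2-SVP in the gas phase. And the standard state? Here stands a 9.5 kcal/mol barrier in free energy (harmonic, 1 M) above the reactant at its lowest located minimum at ωB97M-V/def2-TZVP//B3LYP-D3(BJ)/def2-SVP in the gas phase, and with both changes you have a 9.5 kcal/mol barrier in free energy (low modes after Grimme, 1 M) above the reactant at its lowest located minimum at ωB97M-V/def2-TZVP//B3LYP-D3(BJ)/def2-SVP in the gas phase.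

From where is all this counted? So far the zero has been the reactant at its lowest located minimum. The path has a minimum of its own at the reactant end, and that is a second starting point. Here the calculation gives a 10.7 kcal/mol barrier in electronic energy above the minimum at the reactant end of the path at ωB97M-V/def2-TZVP//B3LYP-D3(BJ)/def2-SVP in the gas phase.

Where does the step lead? It ends on a reaction energy in electronic energy between the separate, relaxed molecules of the two sides at ωB97M-V/def2-TZVP//B3LYP-D3(BJ)/def2-SVP in the gas phase that comes to -33.2 kcal/mol. The blind forecast of -45.0 kcal/mol for the reaction energy in electronic energy between the separate, relaxed molecules of the two sides at ωB97M-V/def2-TZVP//B3LYP-D3(BJ)/def2-SVP in the gas phase came out 11.8 kcal/mol too low. Two further values stand beside it: a reaction energy in electronic energy between the minima at the two ends of the path at ωB97M-V/def2-TZVP//B3LYP-D3(BJ)/def2-SVP in the gas phase that comes to -35.3 kcal/mol, and a reaction energy in electronic energy between the minima at the two ends of the path at B3LYP-D3(BJ)/def2-SVP in the gas phase that comes to -32.9 kcal/mol.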